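Let us start with what is on the board: `C=C/C=C/[c:7]1o[cH:1][cH:4][cH:3]1.NC(=O)[CH:6]=[CH2:5]>>C=C/C=C/[C@@:7]12O[C@@H:1]([CH:4]=[CH:3]1)[CH2:5][C@@H:6]2C(N)=O`. On the left, C7 carries the open chain with its two double bonds and stands next to the ring oxygen. C1, on the other side of that oxygen, carries a hydrogen. In the partner, C6 carries the carbamoyl group, and C5 is a methylene end. Two bonds form, C7-C6 and C1-C5, so the carbon bearing the chain is joined to the carbon bearing the carbamoyl group. C3-C4 rises to a double bond, and C1-C4, C3-C7 and C6-C5 drop to single bonds. As drawn, from left to right, this step is a Diels-Alder reaction. The saddle point on this path is exo, and the reacting atoms form a ring of six atoms.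

How high is the barrier of this step? From which point do we count it? And what becomes of the number when the method changes and the geometries stay?

We fix our terms now: unless something else is named, an energy here is an electronic energy at ωB97M-V/def2-TZVP on geometries from B3LYP-D3(BJ)/def2-SVP in the gas phase and a barrier is counted from the separated molecules. The calculation finds a barrier that comes to 18.4 kcal/mol above the separated molecules, in electronic energy at ωB97M-V/def2-TZVP//B3LYP-D3(BJ)/def2-SVP in the gas phase. The two partners also form a complex at the reactant end of the path, and that minimum is a starting point of its own. Counted from there, the saddle point stands at a barrier that comes to 24.3 kcal/mol above the complex of the two partners, in electronic energy at ωB97M-V/def2-TZVP//B3LYP-D3(BJ)/def2-SVP in the gas phase. How far apart do the two zeros lie at the level of the geometries? Counted from the complex of the two partners the barrier in electronic energy at B3LYP-D3(BJ)/def2-SVP in the gas phase is 7.8 kcal/mol higher than counted from the separated molecules. The depth of the complex is no sharp number here: in a double-zeta basis close partners borrow each other's basis functions, and that lowers both the complex and the transition state by a few kcal/mol against the separated molecules.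

Now we leave the structures alone and change the method. One set of structures, the saddle point and the minima on both sides as optimised at B3LYP-D3(BJ)/def2-SVP, gives a barrier in electronic energy above the separated molecules in the gas phase of 13.1 kcal/mol at B3LYP-D3(BJ)/def2-SVP, 14.9 kcal/mol at M06-2X/6-31G(d), 10.0 kcal/mol at PBE0-D3(BJ)/def2-SVP, 19.6 kcal/mol at ωB97X-D/def2-TZVP and 18.4 kcal/mol at ωB97M-V/def2-TZVP. We can take each method in turn against the level of the geometries. To begin, set against B3LYP-D3(BJ)/def2-SVP, M06-2X/6-31G(d)//B3LYP-D3(BJ)/def2-SVP raises the barrier, counted from the separated molecules, by 1.8 kcal/mol; both barriers are in electronic energy in the gas phase. Next, set against B3LYP-D3(BJ)/def2-SVP, PBE0-D3(BJ)/def2-SVP//B3LYP-D3(BJ)/def2-SVP lowers the barrier, counted from the separated molecules, by 3.1 kcal/mol; both barriers are in electronic energy in the gas phase. Then, set against B3LYP-D3(BJ)/def2-SVP, ωB97X-D/def2-TZVP//B3LYP-D3(BJ)/def2-SVP raises the barrier, counted from the separated molecules, by 6.5 kcal/mol; both barriers are in electronic energy in the gas phase.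

The medium comes last: two solvents, each in two continuum models. To begin, at B3LYP-D3(BJ)/def2-SVP, in electronic energy, a conductor-like polarizable continuum model of acetonitrile in place of the gas phase moves the barrier, counted from the separated molecules, by 0.8 kcal/mol: the two values count as about the same. Next, at B3LYP-D3(BJ)/def2-SVP, in electronic energy, the SMD (solvation model based on density) continuum model of acetonitrile in place of the gas phase moves the barrier, counted from the separated molecules, by 0.5 kcal/mol: the two values count as about the same. Turning to the other solvent, at B3LYP-D3(BJ)/def2-SVP, in electronic energy, a conductor-like polarizable continuum model of toluene in place of the gas phase moves the barrier, counted from the separated molecules, by 0.5 kcal/mol: the two values count as about the same. And with its second model, at B3LYP-D3(BJ)/def2-SVP, in electronic energy, the SMD (solvation model based on density) continuum model of toluene in place of the gas phase moves the barrier, counted from the separated molecules, by 0.7 kcal/mol: the two values count as about the same.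

Where does the step lead? We find a 4.9 kcal/mol reaction energy between the minima at the two ends of the path, in electronic energy at B3LYP-D3(BJ)/def2-SVP in the gas phase. We also find a -3.5 kcal/mol reaction energy between the minima at the two ends of the path, in electronic energy at ωB97M-V/def2-TZVP//B3LYP-D3(BJ)/def2-SVP in the gas phase.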